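`C/[CH:6]=[N+:7](/C)[O-:4].C[C:3]([N+](=O)[O-])=[CH2:1]`

Which atoms take part? At the saddle point the reacting atoms C1, C3, O4, N7 and C6 form a ring of five atoms, and the approach is endo. The two molecules that meet are `C/[CH:6]=[N+:7](/C)[O-:4]` and `C[C:3]([N+](=O)[O-])=[CH2:1]`. In the former, C6 is doubly bonded to N7, and N7 carries the negatively charged O4. In the latter, the methylene carbon C1 is doubly bonded to C3, which bears a methyl group and a nitro group.

What has to happen to reach `C[C@@H:6]1[N:7](C)[O:4][C@@:3](C)([N+](=O)[O-])[CH2:1]1`? C6-C1 forms and O4-C3 forms. C6-N7 drops to a single bond, and C1-C3 drops to a single bond as well. The formal charges on N7 and O4 are gone in the product as drawn.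

How high is the barrier, and how does the number depend on the level that is asked? Before any number, the convention has to be known: energies are given in electronic energy at B3LYP-D3(BJ)/def2-SVP in the gas phase, unless something else is named, and a barrier is counted from the separated molecules. The saddle point and the minima on both sides were optimised at B3LYP-D3(BJ)/def2-SVP; every other level is a single point on those geometries.

What does leaving the geometry's own level do to the barrier? The levels are taken in alphabetical order of their names. For the one that begins the series, in electronic energy in the gas phase, the change from B3LYP-D3(BJ)/def2-SVP to M06-2X/def2-TZVP//B3LYP-D3(BJ)/def2-SVP raises the barrier, counted from the separated molecules, by 7.9 kcal/mol. For the next level, in electronic energy in the gas phase, the change from B3LYP-D3(BJ)/def2-SVP to PBE0-D3(BJ)/def2-SVP//B3LYP-D3(BJ)/def2-SVP lowers the barrier, counted from the separated molecules, by 1.4 kcal/mol. For the remaining one, in electronic energy in the gas phase, the change from B3LYP-D3(BJ)/def2-SVP to ωB97X-D/6-311+G(d,p)//B3LYP-D3(BJ)/def2-SVP raises the barrier, counted from the separated molecules, by 6.6 kcal/mol.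

What, then, are the barriers themselves? At the geometry's own level the calculation finds a barrier of 1.8 kcal/mol in electronic energy above the separated molecules at B3LYP-D3(BJ)/def2-SVP in the gas phase. In the same order as above, the single points yield a barrier of 9.8 kcal/mol in electronic energy above the separated molecules at M06-2X/def2-TZVP//B3LYP-D3(BJ)/def2-SVP in the gas phase. Next comes a barrier of 0.4 kcal/mol in electronic energy above the separated molecules at PBE0-D3(BJ)/def2-SVP//B3LYP-D3(BJ)/def2-SVP in the gas phase. The series closes with a barrier of 8.4 kcal/mol in electronic energy above the separated molecules at ωB97X-D/6-311+G(d,p)//B3LYP-D3(BJ)/def2-SVP in the gas phase.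

And what separates the two sides of the reaction? The optimised structures come with a reaction energy of -34.5 kcal/mol in electronic energy between the separate, relaxed molecules of the two sides at B3LYP-D3(BJ)/def2-SVP in the gas phase. The single points then supply a reaction energy of -35.7 kcal/mol in electronic energy between the separate, relaxed molecules of the two sides at M06-2X/def2-TZVP//B3LYP-D3(BJ)/def2-SVP in the gas phase. Then there is a reaction energy of -41.2 kcal/mol in electronic energy between the separate, relaxed molecules of the two sides at PBE0-D3(BJ)/def2-SVP//B3LYP-D3(BJ)/def2-SVP in the gas phase. The remaining value is a reaction energy of -35.8 kcal/mol in electronic energy between the separate, relaxed molecules of the two sides at ωB97X-D/6-311+G(d,p)//B3LYP-D3(BJ)/def2-SVP in the gas phase.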